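`CN(C)[C@H]1C[C@H:1]2[CH:4]=[N:6][C@:5]1(C)[N:8]=[N:3]2`

Start with the two bridgehead carbons, C1 and C5, as you read the drawing. C5 carries a methyl group, and the ring carbon next to it carries the dimethylamino group. C1 carries a hydrogen and has a methylene group as its neighbour. Three bridges of two atoms each join C1 to C5: C4 and N6, linked by a double bond; N3 and N8, also doubly bonded; and the methylene carbon with the amine-bearing carbon.

The step you are looking at is `CN(C)[C@H]1C[C@H:1]2[CH:4]=[N:6][C@:5]1(C)[N:8]=[N:3]2>>CN(C)[C@H]1C[CH:1]=[CH:4][N:6]=[C:5]1C.[N:3]#[N:8]`. Which bonds must change? C5-N8 breaks and N3-C1 breaks, and N8-N3 rises to a triple bond in the nitrogen molecule, `N#N`. In the six-membered ring that stays, `C[C:5]1=[N:6][CH:4]=[CH:1]C[C@@H]1N(C)C`, C5-N6 and C1-C4 each rise to a double bond, while C4-N6 drops to a single bond.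

The saddle point and the minima on both sides were optimised at B3LYP-D3(BJ)/def2-SVP, and every other level you will meet is a single point on those geometries. So what is open? How high is the barrier to losing nitrogen, how much energy comes free, and how far does each number differ from level to level?

The level is B3LYP-D3(BJ)/def2-SVP in the gas phase and the energies are given in electronic energy, unless something else is named; a barrier is counted from the reactant at its lowest located minimum. The calculation gives a barrier of 6.6 kcal/mol in electronic energy above the reactant at its lowest located minimum at B3LYP-D3(BJ)/def2-SVP in the gas phase. For the step from `CN(C)[C@H]1C[C@H]2C=N[C@]1(C)N=N2` to its two products, you have a reaction energy of -31.5 kcal/mol in electronic energy between the separate, relaxed molecules of the two sides at B3LYP-D3(BJ)/def2-SVP in the gas phase.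

Now the single points, one functional at a time, one basis set at a time. Your opening single point yields a barrier of 9.3 kcal/mol in electronic energy above the reactant at its lowest located minimum at M06-2X/6-31G(d)//B3LYP-D3(BJ)/def2-SVP in the gas phase. Beside it stands a reaction energy of -30.6 kcal/mol in electronic energy between the separate, relaxed molecules of the two sides at M06-2X/6-31G(d)//B3LYP-D3(BJ)/def2-SVP in the gas phase. What is the shift against the geometry's own level? In electronic energy in the gas phase, the change from B3LYP-D3(BJ)/def2-SVP to M06-2X/6-31G(d)//B3LYP-D3(BJ)/def2-SVP raises the barrier, counted from the reactant at its lowest located minimum, by 2.6 kcal/mol.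

Stay with that functional and change the basis set. Here you find a barrier of 8.4 kcal/mol in electronic energy above the reactant at its lowest located minimum at M06-2X/def2-TZVP//B3LYP-D3(BJ)/def2-SVP in the gas phase. Next to it you write a reaction energy of -37.1 kcal/mol in electronic energy between the separate, relaxed molecules of the two sides at M06-2X/def2-TZVP//B3LYP-D3(BJ)/def2-SVP in the gas phase. And the shift? In electronic energy in the gas phase, the change from B3LYP-D3(BJ)/def2-SVP to M06-2X/def2-TZVP//B3LYP-D3(BJ)/def2-SVP raises the barrier, counted from the reactant at its lowest located minimum, by 1.8 kcal/mol.

Now change the functional and return to the basis set of the geometries. This single point yields a barrier of 11.3 kcal/mol in electronic energy above the reactant at its lowest located minimum at ωB97X-D/def2-SVP//B3LYP-D3(BJ)/def2-SVP in the gas phase. Beside it stands a reaction energy of -30.0 kcal/mol in electronic energy between the separate, relaxed molecules of the two sides at ωB97X-D/def2-SVP//B3LYP-D3(BJ)/def2-SVP in the gas phase. The shift? In electronic energy in the gas phase, the change from B3LYP-D3(BJ)/def2-SVP to ωB97X-D/def2-SVP//B3LYP-D3(BJ)/def2-SVP raises the barrier, counted from the reactant at its lowest located minimum, by 4.7 kcal/mol.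

One basis set remains for this functional. There you find a barrier of 10.0 kcal/mol in electronic energy above the reactant at its lowest located minimum at ωB97X-D/def2-TZVP//B3LYP-D3(BJ)/def2-SVP in the gas phase. Next to it you write a reaction energy of -35.8 kcal/mol in electronic energy between the separate, relaxed molecules of the two sides at ωB97X-D/def2-TZVP//B3LYP-D3(BJ)/def2-SVP in the gas phase. And the shift here? In electronic energy in the gas phase, the change from B3LYP-D3(BJ)/def2-SVP to ωB97X-D/def2-TZVP//B3LYP-D3(BJ)/def2-SVP raises the barrier, counted from the reactant at its lowest located minimum, by 3.4 kcal/mol.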